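Notes to self on the ring contraction `C[C:8]1(C)C[C:5](N)=[N:9][C:2]1=O>>C[C:8]1(C)C[C@@:5]1(N)[N:9]=[C:2]=O`. The forecaster pictured this as a shift of an alkyl carbon that would turn a five-membered ring into a three-membered one. What the drawings say is plain enough. C8 is the ring carbon with the two methyl groups, and in the reactant it is bonded to the carbonyl carbon C2. C5 carries the amino group and is drawn with a double bond to N9. In the product, C8-C2 breaks and C8-C5 forms. That leaves C2 between N9 and the oxygen as the middle atom of an isocyanate group, and C5 becomes a cyclopropane carbon holding both the amino group and the isocyanate group.

On the cost, the forecaster reasoned that giving up a five-membered ring for a cyclopropane would be expensive, and that the link between the amidine and the carbonyl group would be given up as well. It thought that a migrating carbon with four carbon neighbours would make the bridging arrangement between C2 and C5 harder to reach. On the other side, the forecaster argued that the isocyanate would pay some of this back, that the amino group should steady positive character at C5, and that the lone pair on N9 should help C8 leave C2. The forecaster judged that the two methyl groups would bring the barrier down somewhat, but it expected the barrier to stay high. With the product lying above the reactant in its view, the forecaster concluded that the saddle point should look like the product. It expected the new bond to be advanced there, and it expected the old one to be stretched but still partly in place.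

Now the computed side, geometry before energy. The reacting atoms C8, C2, N9 and C5 form a ring of four atoms at the transition state, and the path has a single stage. For reference, the old bond starts out as C8-C2 measuring 1.56 Å at the reactant end of the path, and the new one ends up as C8-C5 measuring 1.53 Å at the product end of the path. The optimised saddle point has C8-C5 measuring 2.00 Å at the transition state. The forecast of 1.95 Å for C8-C5 came out 0.05 Å too short, which counts as a hit. The other distance in the same structure is C8-C2 measuring 2.37 Å. For that bond, the forecast of 2.10 Å for C8-C2 came out 0.27 Å too short.

A convention before going on: by bond order is meant the Wiberg bond order in the IAO basis, by charge the IAO charge, at B3LYP-D3(BJ)/def2-SVP. In those terms C8-C5 has covered 44% of the way to its product bond order at the transition state, and C8-C2 has covered 79% of the way to its product bond order. Over both bonds, on average the two forming and breaking bonds stand at 61% of their change in bond order. As to where the saddle point lies on the path, the blind forecast that the transition state would be late holds: the saddle point is late.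

Energy comes next, and the bookkeeping needs saying once: what follows is electronic energy at ωB97M-V/def2-TZVP on geometries from B3LYP-D3(BJ)/def2-SVP in the gas phase wherever nothing else is named, with each barrier counted from the minimum at the reactant end of the path. The two ends of the path are separated by a reaction energy of 33.7 kcal/mol in electronic energy between the minima at the two ends of the path at ωB97M-V/def2-TZVP//B3LYP-D3(BJ)/def2-SVP in the gas phase. Getting over the top takes a barrier in electronic energy above the minimum at the reactant end of the path at ωB97M-V/def2-TZVP//B3LYP-D3(BJ)/def2-SVP in the gas phase that comes to 74.5 kcal/mol. The blind forecast of 47.0 kcal/mol for the barrier in electronic energy above the minimum at the reactant end of the path at ωB97M-V/def2-TZVP//B3LYP-D3(BJ)/def2-SVP in the gas phase came out 27.5 kcal/mol too low.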